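`N#C[C:4]#[N+:8][O-:7].CC(C)(C)[C:9](C1CC1)=[S:6]`

Five atoms, C4, N8, O7, C9 and S6, make up the ring of the reacting atoms at the saddle point of `N#C[C:4]#[N+:8][O-:7].CC(C)(C)[C:9](C1CC1)=[S:6]>>CC(C)(C)[C@:9]1(C2CC2)[O:7][N:8]=[C:4](C#N)[S:6]1`. The step drawn here, read from left to right, is a 1,3-dipolar cycloaddition of a nitrile oxide to a thiocarbonyl group.

What can the drawing alone tell? C4 carries the cyano group and is joined to N8, and N8 to O7. C9 carries a tert-butyl group and a cyclopropyl ring and is joined to S6 by a double bond. C4-S6 and O7-C9 are the new bonds that close the ring. S6-C9 drops to a single bond. C4-N8 is drawn triple on the left and double on the right.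

The saddle point and the minima on both sides were optimised at B3LYP-D3(BJ)/def2-SVP, and every other level here is a single point on those geometries. A barrier is always a barrier at some level, and a careful reader wants to see that level named. How far does the barrier at each other level lie from the one at the geometry's own level, and in which direction? The setting, unless another is named: electronic energy, B3LYP-D3(BJ)/def2-SVP, the gas phase, with a barrier measured from the separated molecules.

The test starts at PBE0-D3(BJ)/def2-SVP, whose basis set is that of the geometry's own level. Going from B3LYP-D3(BJ)/def2-SVP to PBE0-D3(BJ)/def2-SVP//B3LYP-D3(BJ)/def2-SVP, in electronic energy in the gas phase, moves the barrier, counted from the separated molecules, by 0.7 kcal/mol: the two values count as about the same. What of the same functional with the other basis set? Going from B3LYP-D3(BJ)/def2-SVP to PBE0-D3(BJ)/def2-TZVP//B3LYP-D3(BJ)/def2-SVP, in electronic energy in the gas phase, raises the barrier, counted from the separated molecules, by 2.6 kcal/mol. And with that basis set kept, what of another functional? Going from B3LYP-D3(BJ)/def2-SVP to M06-2X/def2-TZVP//B3LYP-D3(BJ)/def2-SVP, in electronic energy in the gas phase, raises the barrier, counted from the separated molecules, by 6.5 kcal/mol. One level remains to be checked. Going from B3LYP-D3(BJ)/def2-SVP to ωB97M-V/def2-TZVP//B3LYP-D3(BJ)/def2-SVP, in electronic energy in the gas phase, raises the barrier, counted from the separated molecules, by 3.6 kcal/mol.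

A shift says nothing until its starting point is known, so what are the barriers themselves? The geometry's own level yields a 2.8 kcal/mol barrier at B3LYP-D3(BJ)/def2-SVP in the gas phase, in electronic energy, above the separated molecules. Next in line, the calculation has a 3.5 kcal/mol barrier at PBE0-D3(BJ)/def2-SVP//B3LYP-D3(BJ)/def2-SVP in the gas phase, in electronic energy, above the separated molecules. With the other basis set comes a 5.4 kcal/mol barrier at PBE0-D3(BJ)/def2-TZVP//B3LYP-D3(BJ)/def2-SVP in the gas phase, in electronic energy, above the separated molecules. The next single point brings a 9.3 kcal/mol barrier at M06-2X/def2-TZVP//B3LYP-D3(BJ)/def2-SVP in the gas phase, in electronic energy, above the separated molecules. The remaining one brings a 6.4 kcal/mol barrier at ωB97M-V/def2-TZVP//B3LYP-D3(BJ)/def2-SVP in the gas phase, in electronic energy, above the separated molecules.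

One thing is still open: how far does the product `CC(C)(C)[C@]1(C2CC2)ON=C(C#N)S1` lie from the separate reactants at each level? The geometry's own level assigns the step a -36.1 kcal/mol reaction energy at B3LYP-D3(BJ)/def2-SVP in the gas phase, in electronic energy, between the separate, relaxed molecules of the two sides. Next stands a -41.9 kcal/mol reaction energy at PBE0-D3(BJ)/def2-SVP//B3LYP-D3(BJ)/def2-SVP in the gas phase, in electronic energy, between the separate, relaxed molecules of the two sides. With the other basis set comes a -40.8 kcal/mol reaction energy at PBE0-D3(BJ)/def2-TZVP//B3LYP-D3(BJ)/def2-SVP in the gas phase, in electronic energy, between the separate, relaxed molecules of the two sides. The next single point brings a -42.5 kcal/mol reaction energy at M06-2X/def2-TZVP//B3LYP-D3(BJ)/def2-SVP in the gas phase, in electronic energy, between the separate, relaxed molecules of the two sides. The remaining one brings a -46.4 kcal/mol reaction energy at ωB97M-V/def2-TZVP//B3LYP-D3(BJ)/def2-SVP in the gas phase, in electronic energy, between the separate, relaxed molecules of the two sides.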